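`C[S@:1](=[N:9]C(=O)C1CC1)[C:2](C)(C)[CH3:3]`

Sulfur S1 in `C[S@:1](=[N:9]C(=O)C1CC1)[C:2](C)(C)[CH3:3]` carries three groups: a methyl group, a tert-butyl group attached through C2, and the nitrogen N9, drawn with a double bond to sulfur. N9 in turn carries an acyl group, a carbonyl whose carbon holds a cyclopropyl group. C3 is one of the three methyl carbons on C2, and H3 is one of the hydrogens on C3. The whole step as drawn is `C[S@:1](=[N:9]C(=O)C1CC1)[C:2](C)(C)[CH3:3]>>C[S:1][NH:9]C(=O)C1CC1.C[C:2](C)=[CH2:3]`. As drawn, from left to right, this step is a syn elimination of a sulfilimine over five centres, the nitrogen taking the beta hydrogen, giving an alkene and a sulfenamide.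

On the left stands one molecule, the sulfilimine. On the right stand two: the sulfenamide `C[S:1][NH:9]C(=O)C1CC1` and the alkene `[CH2:3]=[C:2](C)C`, which is isobutene. The new bond on the product side is H3-N9, and in the sulfenamide N9 has the former H3, S1 and the carbonyl carbon as its neighbours. Two bonds are gone, H3-C3 and C2-S1. C3-C2 rises to a double bond, with two methyl groups on C2 and two hydrogens on C3. The link between sulfur and nitrogen is drawn double in the sulfilimine and single in the sulfenamide. S1 is drawn as a stereocentre in the sulfilimine; in the sulfenamide it has two neighbours, its methyl group and N9, and bears no stereo mark.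

Both levels are run on one set of geometries, from B3LYP-D3(BJ)/def2-SVP; reaction energies are differences between the separate, relaxed molecules of the two sides; electronic energies in the gas phase are used throughout. For this step the calculation gives a reaction energy of -3.1 kcal/mol at B3LYP-D3(BJ)/def2-SVP and of 1.1 kcal/mol at ωB97M-V/def2-TZVP; the shift is +4.2 kcal/mol; the reaction energy's sign turns between the two levels. Over 95 counted steps of this class, the median shift is +4.6 kcal/mol, with eight of ten between +3.8 kcal/mol and +5.8 kcal/mol; among those counted, this step lies inside that span. With a further step of this class in hand, the reaction energy at ωB97M-V/def2-TZVP is estimated as the one at B3LYP-D3(BJ)/def2-SVP plus 4.6 kcal/mol, allowing 1.2 kcal/mol, that span's farthest reach from its median; that margin is on the change of level alone. On this step: -3.1 kcal/mol plus 4.6 kcal/mol gives 1.5 kcal/mol; the value computed at ωB97M-V/def2-TZVP is 1.1 kcal/mol, a gap of 0.4 kcal/mol, inside the margin; taken over unchanged, the value at B3LYP-D3(BJ)/def2-SVP would lie 4.2 kcal/mol from the one at ωB97M-V/def2-TZVP.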